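The groups around the reacting atoms are the first thing I read in `O=C(C(F)(F)F)/[CH:8]=[S+:1]/[O-:3].COC(=O)OC[C:4]#[CH:2]>>COC(=O)OC[C:4]1=[CH:2][C@H:8](C(=O)C(F)(F)F)[S:1][O:3]1`. C8 carries one hydrogen and a carbonyl group that ends in a trifluoromethyl group, and it is double-bonded to S1, which holds O3. S1 bears the formal positive charge and O3 the formal negative one. On the other partner, C2 is the alkyne end, with its hydrogen, while C4 carries a methylene group that leads through oxygen to a methyl carbonate. The product as drawn is a five-membered ring with sulfur and oxygen next to each other and one carbon-carbon double bond. Two bonds form, C8-C2 and O3-C4, while C8-S1 drops to a single bond and C2-C4 drops from a triple to a double bond.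

As drawn, from left to right, this step is a 1,3-dipolar cycloaddition of a sulfine (a thiocarbonyl oxide) to an alkyne. This sulfine has two forms, and this step starts from the one with the larger group on carbon across from the oxygen; its barrier and reaction energy count from that form alone.

When I plan a reaction, I ask a calculation how high the barrier is. That one saddle point can be quoted as several numbers. Which kind of energy is being quoted, and from which starting point is it counted?

For what comes next, here the level is ωB97M-V/def2-TZVP//B3LYP-D3(BJ)/def2-SVP in the gas phase, energies are told in electronic energy and a barrier is measured from the separated molecules, save where something else is named. The calculation gives the step a barrier that comes to 19.5 kcal/mol in electronic energy above the separated molecules at ωB97M-V/def2-TZVP//B3LYP-D3(BJ)/def2-SVP in the gas phase. Bring in zero-point energy and the step has a barrier that comes to 20.3 kcal/mol in electronic energy with zero-point energy above the separated molecules at ωB97M-V/def2-TZVP//B3LYP-D3(BJ)/def2-SVP in the gas phase. Enthalpy is the next kind of energy along, with a barrier that comes to 19.9 kcal/mol in enthalpy above the separated molecules at ωB97M-V/def2-TZVP//B3LYP-D3(BJ)/def2-SVP in the gas phase.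

The free energy of activation is the gap in free energy between the starting molecules and the transition state, the quantity that goes into the rate of a step.

In the harmonic treatment, the computed step has a barrier that comes to 33.5 kcal/mol in free energy (harmonic, 1 atm) above the separated molecules at ωB97M-V/def2-TZVP//B3LYP-D3(BJ)/def2-SVP in the gas phase. Treating the low modes after Grimme gives a barrier that comes to 34.6 kcal/mol in free energy (low modes after Grimme, 1 atm) above the separated molecules at ωB97M-V/def2-TZVP//B3LYP-D3(BJ)/def2-SVP in the gas phase. A change of standard state brings us to a barrier that comes to 31.6 kcal/mol in free energy (harmonic, 1 M) above the separated molecules at ωB97M-V/def2-TZVP//B3LYP-D3(BJ)/def2-SVP in the gas phase. The low modes after Grimme on that standard state give a barrier that comes to 32.7 kcal/mol in free energy (low modes after Grimme, 1 M) above the separated molecules at ωB97M-V/def2-TZVP//B3LYP-D3(BJ)/def2-SVP in the gas phase.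

All of those counts start from the separated molecules. The two partners also meet in a complex at the reactant end of the path, and that minimum is a second place to start. Counted from the complex, the step has a barrier that comes to 27.5 kcal/mol in electronic energy above the complex of the two partners at ωB97M-V/def2-TZVP//B3LYP-D3(BJ)/def2-SVP in the gas phase. Free energy from that same complex gives a barrier that comes to 30.4 kcal/mol in free energy (harmonic, 1 M) above the complex of the two partners at ωB97M-V/def2-TZVP//B3LYP-D3(BJ)/def2-SVP in the gas phase. How far apart do the two starting points lie? Counted from the complex of the two partners the barrier in electronic energy at B3LYP-D3(BJ)/def2-SVP in the gas phase is 11.8 kcal/mol higher than counted from the separated molecules. The depth of the complex is no sharp number here: in a double-zeta basis close partners borrow each other's basis functions, and that lowers both the complex and the transition state by a few kcal/mol against the separated molecules.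

The step shows a reaction energy of -53.6 kcal/mol in electronic energy between the minima at the two ends of the path at B3LYP-D3(BJ)/def2-SVP in the gas phase.

The step shows a reaction energy of -46.6 kcal/mol in electronic energy between the minima at the two ends of the path at ωB97M-V/def2-TZVP//B3LYP-D3(BJ)/def2-SVP in the gas phase.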